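`C=[CH:3]/[N:7]=[C:6](/N)[NH:1]O`

Let us draw the ring in which the bonds change: N1, C3, N7 and C6, a ring of four reacting atoms at the saddle point. We start from `C=[CH:3]/[N:7]=[C:6](/N)[NH:1]O`. In it the vinyl carbon C3 is bonded to N7, N7 is doubly bonded to C6, and C6 carries an amino group as well as N1, the nitrogen that bears the hydroxyl group. On the product side we have `N[C:6]#[N:7]` and `C=[CH:3][NH:1]O`.

Reading one drawing against the other, N1-C3 forms. C3-N7 breaks. N1-C6 breaks as well. The C6-N7 double bond of the reactant is drawn as a triple bond in the cyanamide fragment. In effect the vinyl group changes its nitrogen, and the molecule comes apart into two.

The saddle point and the minima on both sides of it were optimised at B3LYP-D3(BJ)/def2-SVP in the gas phase, and each of the two remaining levels is a single point on those structures. What do we want to learn at this board? How high is the barrier of this step, and by how much does that number differ when we go from the geometry's own level to each of the others?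

Here is our convention for the board: energies are given in electronic energy at B3LYP-D3(BJ)/def2-SVP in the gas phase, unless something else is named, and a barrier is counted from the minimum at the reactant end of the path.

We begin with the shifts. For one of the two single-point levels, in electronic energy in the gas phase, the change from B3LYP-D3(BJ)/def2-SVP to M06-2X/def2-TZVP//B3LYP-D3(BJ)/def2-SVP lowers the barrier, counted from the minimum at the reactant end of the path, by 1.6 kcal/mol. For the other one, in electronic energy in the gas phase, the change from B3LYP-D3(BJ)/def2-SVP to ωB97M-V/def2-TZVP//B3LYP-D3(BJ)/def2-SVP lowers the barrier, counted from the minimum at the reactant end of the path, by 3.3 kcal/mol.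

Now we write the barriers themselves, keeping the same order of levels: with the saddle point and the minima on both sides kept as optimised at B3LYP-D3(BJ)/def2-SVP, the barrier in electronic energy above the minimum at the reactant end of the path in the gas phase comes to 83.4 kcal/mol at B3LYP-D3(BJ)/def2-SVP, 81.8 kcal/mol at M06-2X/def2-TZVP and 80.1 kcal/mol at ωB97M-V/def2-TZVP.

That leaves the energy balance between the two ends of the path, again level by level. At the geometry's own level the calculation finds a reaction energy in electronic energy between the minima at the two ends of the path at B3LYP-D3(BJ)/def2-SVP in the gas phase that comes to 16.4 kcal/mol. Next on the board we write a reaction energy in electronic energy between the minima at the two ends of the path at M06-2X/def2-TZVP//B3LYP-D3(BJ)/def2-SVP in the gas phase that comes to 13.9 kcal/mol. Beneath it, to close the column, we put a reaction energy in electronic energy between the minima at the two ends of the path at ωB97M-V/def2-TZVP//B3LYP-D3(BJ)/def2-SVP in the gas phase that comes to 13.6 kcal/mol.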